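At the reactant end of the path, before any bond has started to change, there are two molecules, and the reaction as drawn takes them to one: `C/[N+:3]([CH2-:1])=[CH:2]/C#N.O=C(C(F)(F)F)[CH:9]=[CH2:6]>>C[N:3]1[CH2:1][CH2:6][C@H:9](C(=O)C(F)(F)F)[C@@H:2]1C#N`. The step drawn here, read from left to right, is a 1,3-dipolar cycloaddition of an azomethine ylide to an alkene.

The ylide, `[CH2-:1]/[N+:3](C)=[CH:2]\C#N`, offers a chain of three reacting atoms: C1, N3 and C2. C1 is a methylene end with two hydrogens and a formal negative charge. N3 carries the formal positive charge and a methyl group, and the drawing joins it to C2 by a double bond. C2 has one hydrogen and bears the cyano group. The alkene, `[CH2:6]=[CH:9]C(=O)C(F)(F)F`, is a trifluoromethyl ketone with a vinyl group on its carbonyl carbon. Its terminal carbon, C6, is a methylene that bears hydrogens alone. Its inner carbon, C9, has one hydrogen and bears the trifluoroacetyl group: the carbonyl carbon stands directly on C9, and the trifluoromethyl group stands on that carbonyl carbon.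

Two bonds form between the molecules. C2-C9 forms, joining the cyano-bearing end of the ylide to the alkene carbon that bears the ketone. C1-C6 forms, joining the methylene end of the ylide to the methylene end of the alkene. C9-C6 drops to a single bond, and so does C2-N3.

The drawn product, `C[N:3]1[CH2:1][CH2:6][C@H:9](C(=O)C(F)(F)F)[C@@H:2]1C#N`, is a pyrrolidine, a five-membered ring with one nitrogen. Going round that ring, the atoms run N3, C1, C6, C9, C2 and back to N3. The methyl group remains on N3, the cyano group on C2 and the trifluoroacetyl group on C9, and the two substituted ring carbons C2 and C9 are neighbours, each drawn with a defined configuration. C1 and C6 are ring methylenes, and the product carries formal charge on neither C1 nor N3. Nothing is lost: the product holds every atom of both molecules.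

These drawings give the connectivity of the two ends alone, and they are silent on the path between them. The saddle point on this path has the exo shape, with the ketone's carbonyl group s-cis to the reacting C9-C6 double bond.

How far a bond has come means the share that it has made of its change in Wiberg bond order between the path's two ends; energies are electronic, at B3LYP-D3(BJ)/def2-SVP, in the gas phase, counted from the complex of the two partners. 0.2 kcal/mol is the barrier, -42.9 kcal/mol the reaction energy. The saddle point has C2-C9 at 2.84 Å (bond order 0.11) and C1-C6 at 2.42 Å (bond order 0.24). The 258 steps of its class, computed alike, have a median of 27% for how far the two forming bonds have come at the saddle point, and eight of ten lie between 20% and 30%; here it is 10% on the mean: this step lies under the lower end of that span. These steps split at their median reaction energy, -43.0 kcal/mol: the more downhill half has its saddle points at a median of 26%, the other half at 27%: within a point of each other: in this class the two halves do not part; this step is of the less downhill half. Its class beside two others computed alike, in the order of their median reaction energies; each gives that median and the median of how far the bonds have come at the saddle points: this step's own class, 258 steps: -43.0 kcal/mol, 27%; 43 steps of the kind a retro-Diels-Alder loss of an alkene from a bicyclooctadiene to an arene: -10.3 kcal/mol, 50%; 32 steps of the kind a [2+2] cycloreversion of a cyclobutanone to a ketene and an alkene: +22.7 kcal/mol, 52%. In this step's class the bonds have come within 7 points of the class's median in eight of ten or more of the steps: so much to allow for on a next step of the class. For steps of this kind the more reliable ωB97M-V/def2-TZVP puts the reaction energy about 9 kcal/mol lower than B3LYP-D3(BJ)/def2-SVP does, which would make it about -52 kcal/mol for this step. At ωB97M-V/def2-TZVP the median reaction energy for this step's class would be about -52 kcal/mol in place of -43.0 kcal/mol.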